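Notes to self, one pyrone and one boron-bearing alkene: `O=c1o[cH:8][cH:2][cH:4][cH:6]1.COB(OC)/[CH:9]=[CH:5]/C>>COB(OC)[C@@H:9]1[C@@H:8]2OC(=O)[C@@H:6]([CH:4]=[CH:2]2)[C@H:5]1C`.

Start with what sits on the reacting atoms. The pyrone is `O=c1o[cH:8][cH:2][cH:4][cH:6]1`, a six-membered ring of five carbons and one oxygen. Going round it, C8 is bonded to the ring oxygen, then come C2 and C4, and then C6, which is bonded to the lactone carbonyl carbon. Each of these four carbons carries one hydrogen. The ring oxygen and the carbonyl carbon close the ring between C8 and C6, and the carbonyl carbon holds the exocyclic oxygen.

The partner is `COB(OC)/[CH:9]=[CH:5]/C`. C9 carries a boron atom, and that boron carries two methoxy groups. C5 carries a methyl group. Each of the two alkene carbons also has one hydrogen.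

The step drawn here, read from left to right, is a Diels-Alder reaction of a 2-pyrone with an alkene.

Now the bond changes, reading straight from left to right. Two bonds form: C6-C5 and C8-C9. The pairing is worth writing down plainly: the pyrone carbon next to the carbonyl carbon goes to the alkene carbon with the methyl group, and the pyrone carbon next to the ring oxygen goes to the alkene carbon with the boron. Within the diene, C6-C4 drops to a single bond and C2-C8 drops to a single bond, while C4-C2 rises to a double bond. On the alkene side, C5-C9 drops to a single bond.

The product is `COB(OC)[C@@H:9]1[C@@H:8]2OC(=O)[C@@H:6]([CH:4]=[CH:2]2)[C@H:5]1C`. Tracing it by labels, C8 now holds the ring oxygen, C2, C9 and a hydrogen, and C6 holds the carbonyl carbon, C4, C5 and a hydrogen. C8 and C6 are the bridgeheads of a bicycle, joined by three bridges: the lactone unit of oxygen and carbonyl carbon, the C4-C2 double bond, and the C5-C9 single bond. In the product the boron sits on C9, right beside C8 with its lactone oxygen, and the methyl group sits on C5, right beside C6 with its carbonyl carbon.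

At B3LYP-D3(BJ)/def2-SVP in the gas phase: electronic energies, counted from the complex of the two partners; a bond's progress is the share made of its change in Wiberg bond order between the path's two ends. 23.3 kcal/mol up to the saddle point, -12.6 kcal/mol from end to end of the path. The saddle point in numbers: C6-C5 2.25 Å (bond order 0.36) and C8-C9 2.13 Å (bond order 0.42). On the mean the two forming bonds have come 41% of their way at the saddle point; the 181 steps of its class computed alike show a median of 40%, eight of ten between 37% and 43%: this step lies inside that span. Of these steps the half with a reaction energy of -14.4 kcal/mol or under has its saddle points at a median of 40%, the other half at 41%: within a point of each other: in this class the two halves do not part; this step is of the less downhill half. Its class beside two others computed alike, in the order of their median reaction energies; each gives that median and the median of how far the bonds have come at the saddle points: 376 steps of the kind a retro-Diels-Alder loss of dinitrogen from the bicyclic adduct of an azine and an alkene: -35.3 kcal/mol, 39%; this step's own class, 181 steps: -14.4 kcal/mol, 40%; 162 steps of the kind a 1,3-shift of a silyl group from nitrogen to oxygen: +4.6 kcal/mol, 52%. Within 3 points of the median of this step's class: there lie eight of ten or more of its steps, and so much a next step of the class has to allow for. At the more reliable ωB97M-V/def2-TZVP the median reaction energy for this step's class would be about -21 kcal/mol in place of -14.4 kcal/mol.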